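How high is the barrier for this step, and what does its transition state look like?

Let us read the drawing first: `c1([CH:1]=[O:6])cc2c(C[C@@](C)([C@H]3CC=C(C)CC3)O2)c(c1)OC.C1(C)S[C:7]N(C=1C)C.CO>>CC1CC[C@H](CC=1)[C@@]1(Cc2c(OC)cc(cc2O1)[C@H:1]([O-:6])[c:7]1sc(C)c(C)[n+]1C)C.CO`. C1 is the aldehyde carbon. It carries one hydrogen and O6, and it stands on a benzene ring. The two benzene carbons ortho to the formyl group bear hydrogen. Elsewhere on that benzene ring sit a methoxy group and the oxygen of a fused five-membered ring. C7 is the carbene carbon of a second five-membered ring, flanked by sulfur and by a nitrogen that bears a methyl group. The methanol is drawn on both sides of the arrow. As drawn, the step is an addition of an N-heterocyclic carbene to an aldehyde, with methanol beside the oxygen. C1-C7 forms, and C1-O6 turns into a single bond. In the product O6 carries a negative charge and the ring nitrogen a positive one.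

What would one expect from these structures? The forecaster judged the carbonyl carbon to be of ordinary electrophilicity because the ring oxygens stood meta to the formyl group. It thought the open ortho positions would make approach easy. The forecaster argued that the charge-separated product would be poorly stabilised in the gas phase. It expected that charge separation to raise the barrier, and it expected help from the methanol at the developing alkoxide to lower it. The forecaster assumed a roughly thermoneutral or slightly uphill addition, so it expected a moderately late transition state with the forming bond stretched.

Now the saddle point itself. The computed structure has C1-C7 of length 2.04 Å in the transition structure, beside C1-C7 of length 1.53 Å at the path's end. The blind forecast of 2.05 Å for C1-C7 at the saddle point ended up 0.01 Å too long. The Wiberg bond orders stem from GFN2-xTB. The two bonds in question show C1-C7 with a bond order of 0.38 at the saddle and C1-O6 with a bond order of 1.56.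

That leaves the energy. The zero is the starting minimum, with gas-phase electronic energy; at the start of the path the molecules form one complex. The source of the structures and energies is a neural network potential, OrbMol v2. The potential was built to copy ωB97M-V with def2-TZVPD. Electronic energies were corrected by a small network trained on related steps at the potential's target DFT level. This step carries an 8.0 kcal/mol barrier. The blind guess of 10.0 kcal/mol for the barrier proved 2.0 kcal/mol too high. The balance of the step is a reaction energy that comes to -3.2 kcal/mol from start to end of the path, the products staying together as one complex. At this level and from this zero, the addition comes out downhill, below the forecaster's guess of roughly thermoneutral or slightly uphill. The barrier counts from one arrangement and conformer of the partners, and a lower one may exist. A hydrogen bond that is not drawn joins a hydroxyl hydrogen of the methanol to O6 at all three points.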